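What happens in this step, and how far does its barrier depend on the kind of calculation used?

Start with the groups on the reacting atoms in `[H]/[N:7]=[N+:5](/[CH:3]=O)[CH-:8]C>>[H]/[N:7]=[N:5]\[CH:8](C)[CH:3]=O`: N5 carries the formyl carbon C3, C8 carries a methyl group and one hydrogen, and N7 carries one hydrogen. The bonds that change in this step: a carbon-carbon bond forms and a carbon-nitrogen bond breaks; the members of its class, steps that start from one molecule, drawn from a public data set and recomputed here, share this pattern. Of a structure only the changing bonds, and which of them have an atom in common, decide on membership; 10 non-hydrogen atoms is the largest member's size.

The reactant is an open chain with N5 at its centre. N5 is bonded to three atoms, C3, C8 and N7, and its double bond goes to N7. It bears a formal positive charge, and its neighbour C8 bears a formal negative charge, so the two charges sit on adjacent atoms. C3 has one hydrogen and a double bond to oxygen, and N5 alone holds it to the rest of the molecule. At the saddle point three of the four labelled atoms, C3, N5 and C8, form a ring, and N7 lies outside it. The new bond in the product is C8-C3, and C3-N5 is lost: the formyl group now stands on C8, which bears the methyl group, one hydrogen, C3 and N5. N5 now bears C8 and N7, and the formal charges of N5 and C8 are gone.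

Electronic energies in the gas phase, barriers from the minimum at the reactant end of the path; both levels on geometries from B3LYP-D3(BJ)/def2-SVP. 23.6 kcal/mol at B3LYP/def2-SVP, 24.0 kcal/mol at B3LYP-D3(BJ)/def2-SVP: this step's barrier moves by +0.4 kcal/mol between the two. That move has a median of +0.3 kcal/mol in its class (155 steps computed alike) and runs from -0.3 kcal/mol to +0.8 kcal/mol in eight of ten: this step lies inside that span. The class's median move is small, +0.3 kcal/mol, so it is the allowance that counts; what carries over to a next step computed alike is the barrier at B3LYP/def2-SVP plus the class's median, with an allowance of 0.6 kcal/mol, as an estimate of the barrier at B3LYP-D3(BJ)/def2-SVP: in the class itself that held for eight of ten or more of the steps. If nothing is added, this step's barrier at B3LYP/def2-SVP is 0.4 kcal/mol off the one at B3LYP-D3(BJ)/def2-SVP; adding the median gives 23.9 kcal/mol and leaves 0.1 kcal/mol: within the allowance. The 155 steps counted include this step.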